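`F[C:1](=[CH2:2])[CH:7]=[O:4].C1C[CH:3]=[CH:9]O1>>F[C:1]1=[CH:7][O:4][C@@H:9]2OCC[C@@H:3]2[CH2:2]1`

`CC[C:1](=[CH2:2])[CH:7]=[O:4].C1C[CH:3]=[CH:9]O1>>CC[C:1]1=[CH:7][O:4][C@H:9]2OCC[C@H:3]2[CH2:2]1`

One class holds both reactions shown: taken from left to right as drawn, either one is a hetero-Diels-Alder reaction of a heterodiene with an alkene.

Same in both reactions: one molecule on the left-hand side is a five-membered ring of one oxygen and four carbons, with a double bond between C3 and C9 and the ring oxygen on C9. The other molecule on the left is an unsaturated aldehyde: C2 is a methylene end, double-bonded to C1; C1 is single-bonded to C7; C7 is double-bonded to O4. Each right-hand side is a single molecule with two fused rings that share C3-C9: the five-membered ring and a new six-membered ring of C1, C7, O4, C9, C3 and C2. Two bonds are new on the right: C2-C3 forms and O4-C9 forms. C2-C1, C7-O4 and C3-C9 each drop to a single bond, and C1-C7 rises to a double bond. The changed group is the one on C1: a fluorine atom in the fluoro member, an ethyl group in the ethyl member. On the left-hand side it stands on a carbon of the C2-C1 double bond; on the right-hand side it stands on a carbon of the C1-C7 double bond. So on each side the group sits directly on an atom whose bonds change.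

Which member has the lower, that is the more negative, reaction energy is said only for differences above 1.0 kcal/mol; gas phase and electronic energy are common to the four reaction energies; both reaction energies are defined alike: the difference between the separate, relaxed molecules of the two sides, with the left-hand side subtracted; the four numbers rest on the structures optimised at B3LYP-D3(BJ)/def2-SVP.

The fluoro member's reaction energy at M06-2X/def2-TZVP amounts to -34.5 kcal/mol, the ethyl member's to -33.0 kcal/mol; the difference comes to 1.5 kcal/mol, and the lower value belongs to the fluoro member.

The reaction energies at ωB97M-V/def2-TZVP are -33.7 kcal/mol (the fluoro member) and -32.8 kcal/mol (the ethyl member); with a difference of 0.9 kcal/mol no lower member is named.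

The difference, the ethyl member's reaction energy less the fluoro member's, is what a formal exchange would cost or give: the ethyl member's reaction forwards together with the fluoro member's backwards.

The step from M06-2X/def2-TZVP to ωB97M-V/def2-TZVP changes the reaction energy of the fluoro member by +0.8 kcal/mol and that of the ethyl member by +0.2 kcal/mol; the difference was +1.5 kcal/mol and becomes +0.9 kcal/mol: a change of 0.6 kcal/mol.

From 141 reactions of this class 112 pairs were formed and counted: a reaction energy shifts by 0.5 kcal/mol in the median, a difference by 0.3 kcal/mol (sizes only); eight in ten differences change by 0.5 kcal/mol at most; ranking is possible at M06-2X/def2-TZVP for 85 pairs: at ωB97M-V/def2-TZVP the ranking comes out the same in 80, opposite in none, too close to call in 5; that count includes this pair.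

For one more pair from the class, the difference at M06-2X/def2-TZVP is kept as the estimate at ωB97M-V/def2-TZVP, with 0.5 kcal/mol either way covering eight cases out of ten; the lower member stays the lower in 80 of 85 pairs that can be ranked; the 0.3 kcal/mol of a difference compares with 0.5 kcal/mol for a reaction energy on its own: larger, though not double; whether either level is right in itself, these counts do not say.

This pair: a change of 0.6 kcal/mol in the difference, outside the 0.5 kcal/mol that covers eight pairs in ten; the ranking that can be given at M06-2X/def2-TZVP, with the fluoro member lower, is too close to call at ωB97M-V/def2-TZVP.

How often such an estimate holds was counted on some computed cases of the class; for further cases it may hold less often.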